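`C/[N+:5]([CH2-:7])=[CH:6]\c1ccc(F)cc1.Br[C:8]#[CH:2]`

Two bonds have to be made here, C6-C8 and C7-C2, and those are the labels to keep in view as you read the step as drawn: `C/[N+:5]([CH2-:7])=[CH:6]\c1ccc(F)cc1.Br[C:8]#[CH:2]>>C[N:5]1[CH2:7][CH:2]=[C:8](Br)[C@H:6]1c1ccc(F)cc1`. And what has to be broken? Read across and you find that the drawing shows changes of bond order here, with every atom keeping its old neighbours. C6-N5 is a double bond on the left and drops to a single bond on the right. C8-C2 is a triple bond on the left and a double bond on the right. C7-N5 is drawn as a single bond on both sides. As drawn, from left to right, this step is a 1,3-dipolar cycloaddition of an azomethine ylide to an alkyne.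

What are the two molecules, then? On the left you have the azomethine ylide `[CH2-:7]/[N+:5](C)=[CH:6]/c1ccc(F)cc1`, and its reacting chain runs C7, N5, C6. N5 carries the formal plus charge and a methyl group. C7 is a methylene end with the formal minus charge. C6 is joined to N5 by the double bond, and it bears one hydrogen and a para-fluorophenyl group. Its partner is the alkyne `[CH:2]#[C:8]Br`, a molecule of two carbons. C8 bears the bromine and C2 bears a hydrogen.

Which end meets which? Follow the labels. The carbon with the aryl group, C6, is joined to the carbon with the bromine, C8, in the new bond C6-C8. The methylene end, C7, is joined to the carbon with the hydrogen, C2, in the new bond C7-C2. What do you get? The product is `C[N:5]1[CH2:7][CH:2]=[C:8](Br)[C@H:6]1c1ccc(F)cc1`, a neutral molecule with a five-membered ring made of N5, C7, C2, C8 and C6. Walk round that ring. N5 keeps its methyl group. C7 is now a methylene between N5 and C2. C2 and C8 share the ring's double bond, and C8 keeps the bromine. C6 stands between C8 and N5, with its hydrogen and its para-fluorophenyl group, and it is drawn as a stereocentre with a defined configuration. At the saddle point the reacting atoms C6, N5, C7, C2 and C8 form a ring of five atoms.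

Counted from the complex of the two partners, the energies are electronic, at B3LYP-D3(BJ)/def2-SVP in the gas phase; how far a bond has come is measured by the share made of its change in Wiberg bond order from end to end of the path. The step has a barrier of 2.2 kcal/mol and a reaction energy of -83.6 kcal/mol. The saddle point has C6-C8 at 2.64 Å (bond order 0.13) and C7-C2 at 2.60 Å (bond order 0.16). 13%: so far, on the mean, the two forming bonds have come at the saddle point; over 126 steps of the class, computed alike, the median is 21%, and the middle eight tenths run from 15% to 23%: this step lies under the lower end of that span. These steps split at their median reaction energy, -67.5 kcal/mol: the more downhill half has its saddle points at a median of 19%, the other half at 22%: in this class the bonds have come less far at the saddle points of the more downhill steps; this step is of the more downhill half. Three classes, computed alike and ordered by their median reaction energies, each with that median and, behind it, the median of how far the bonds have come at its saddle points: this step's own class, 126 steps: -67.5 kcal/mol, 21%; 195 steps of the kind a rearrangement of an isocyanide to a nitrile: -19.3 kcal/mol, 61%; 51 steps of the kind a ring opening of an aziridine to an azomethine ylide: -1.2 kcal/mol, 58%. A next step of this step's class has 6 points to allow for around the class's median: eight of ten or more of its steps keep within that; less far the more downhill that next step is. At the more reliable ωB97M-V/def2-TZVP the median reaction energy for the ring opening of an aziridine to an azomethine ylide would be about +7 kcal/mol in place of -1.2 kcal/mol, so over half of the steps counted for it are uphill, not downhill.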